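On the board we have `C[CH-:1][NH+:8]=[CH2:7].C[CH2:9]O>>C[CH:1]([NH:8][CH3:7])[CH:9](C)O`, the first reaction, and `O[C:2](O)=[O:13].C[C:10](N)=[CH2:11]>>C[C:10]1(N)[O:13][C:2](O)(O)[CH2:11]1`, the second reaction. We read each drawing atom by atom, keeping the labels in view, and we start with what goes in. The two share no molecule: ethanol stands in one, carbonic acid in the other.

Take the first reaction. One partner is `C[CH-:1][NH+:8]=[CH2:7]`: C1 bears a methyl group, one hydrogen and a formal negative charge, N8 bears one hydrogen and a formal positive charge, and C7 is a methylene end tied to N8 by a double bond. The two charges stand on neighbouring atoms, so the molecule as a whole is neutral. The other partner is ethanol, `C[CH2:9]O`, and the label marks the carbon that bears the hydroxyl group, C9; we call one of its two hydrogens H9. What has to change? C9-H9 breaks, and H9 ends up on C7, where the new bond C7-H9 forms. In the same step C9 joins the carbon that held the negative charge, and the new bond C9-C1 forms. C7-N8 drops to a single bond, and C1-N8 is drawn as a single line on both sides of the arrow. At the transition state the reacting atoms form a ring of five atoms: C1, N8, C7, H9 and C9. The product is `C[CH:1]([NH:8][CH3:7])[CH:9](C)O`, and it holds no ring at all. It is an open chain: C1 now carries its methyl group, its hydrogen, N8 and C9, and C7 has become a methyl group on N8. C9 keeps its methyl group, its hydroxyl group and one hydrogen. Both formal charges have gone, and what stands at the end is an amine and an alcohol in one molecule, on two neighbouring carbons. Off the drawing we count seven bonds to hydrogen on the charged partner and six on ethanol, and one of those six is the bond that breaks.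

All barriers here stand at ωB97M-V/def2-TZVP on geometries from B3LYP-D3(BJ)/def2-SVP in the gas phase; each barrier is counted from the separated molecules. Temperature 298.15 K; zero-point and thermal terms from a frequency calculation at B3LYP-D3(BJ)/def2-SVP. The barrier of the first reaction, kind by kind, in kcal/mol: 33.4 (electronic energy), 32.2 (with zero-point energy), 31.6 (enthalpy), 44.0 (free energy, harmonic, 1 atm), 42.3 (free energy, low modes after Grimme, 1 M).

Now to the second reaction. One partner is carbonic acid, `O[C:2](O)=[O:13]`: C2 carries two hydroxyl groups and a double bond to O13. The other is `C[C:10](N)=[CH2:11]`, a three-carbon alkene: C10 bears a methyl group and an amino group, and C11 is the methylene end of the double bond C10-C11. Neither of these two drawings shows a formal charge. Two bonds form here. The methylene end reaches the carbon of the acid, and C11-C2 forms; the oxygen of the carbonyl group reaches the alkene carbon that bears the amino group, and C10-O13 forms. C10-C11 drops to a single bond, and C2-O13 drops to a single bond too. Every pair of atoms joined at the start stays joined at the end. At the transition state the reacting atoms form a ring of four atoms: C2, O13, C10 and C11. The product is `C[C:10]1(N)[O:13][C:2](O)(O)[CH2:11]1`. Its ring holds four atoms, three carbons and one oxygen, and runs from C10 through O13 and C2 to C11 and back to C10. C2 keeps both hydroxyl groups, and C10 keeps its methyl group and its amino group. Here the count of bonds to hydrogen is two on the acid and seven on the alkene, and every one of them stands in the product too.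

From electronic energy to free energy, the second reaction's barrier in kcal/mol reads 32.3 (electronic energy), 32.8 (zero-point energy added), 32.2 (enthalpy), 45.2 (free energy, harmonic, 1 atm), 43.4 (free energy, low modes after Grimme, 1 M). At 298.15 K a move of the standard state from 1 atm to 1 M takes 1.9 kcal/mol (RT ln 24.46) off both free-energy barriers: two molecules become one saddle point in each reaction. Apart from the standard state, the last step moves the first reaction's barrier by +0.2 and the second's by +0.1 kcal/mol: the low modes' treatment after Grimme.

Now we set the two drawings next to each other, starting from what they share. Each joins two carbons that stand apart at the start, through one new carbon-carbon bond. Each holds one nitrogen, and in each product a carbon carries a methyl group and that nitrogen. In much else they differ. The first reaction opens with two formal charges on one partner, and the second reaction opens with none. The first product is an open chain, and the second is a ring. Ethanol brings one oxygen and keeps it as a hydroxyl group, while carbonic acid brings three and puts one of them into the ring. The nitrogen of the first reaction stands among the reacting atoms, and the amino group of the second reaction stands outside them. Reading the atoms whose bonds change, we note that one or more of the bonds that form or break in the first reaction end at a hydrogen atom, in the second reaction none does; both start from two molecules and end as one; the two are paired because their electronic barriers lie within 5.0 kcal/mol, their heavy atoms within three, they share no molecule and are not of one class.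

In electronic energy the first reaction's barrier is the higher by 1.1 kcal/mol; in free energy (low modes after Grimme, 1 M) the second reaction's is, by 1.1 kcal/mol: the order has turned round. Zero-point energy gives -1.7, the step to enthalpy 0.0, the step to free energy -0.6 and the last step +0.1 kcal/mol to the first reaction's barrier less the second's: in sum -2.2 kcal/mol, from +1.1 kcal/mol in electronic energy to -1.1 kcal/mol in free energy (low modes after Grimme, 1 M); a plus raises the first reaction's barrier against the second's. The largest of the four parts is that of zero-point energy; that step leads in 57 of every 100 pairs of this kind (a hydrogen at the changing bonds in one reaction alone; both from two molecules to one) drawn as this one is, computed alike, in which one step leads at all. Adding zero-point energy moves the first reaction's barrier by -1.2 and the second reaction's by +0.5 kcal/mol: the first reaction's step is the lower by 1.7 kcal/mol.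

C9-H9 is the bond that breaks, and it sits in ethanol on the carbon that bears the hydroxyl group. The first reaction has thirteen modes above 2,500 cm-1 in the two separate molecules and twelve at the saddle point; the second has nine and nine; in both the first count equals the number of bonds to hydrogen atoms; in the first reaction one bond to hydrogen breaks, C9-H9, and one such mode is missing at the saddle point; in the second reaction none breaks and none is missing. With the bonds to hydrogen set apart from everything else in the two reactions, we find that the first reaction's zero-point step has -4.9 from the modes above 2,500 cm-1 and +3.7 kcal/mol from all other modes together, the second's -0.2 and +0.7 kcal/mol: the part of the modes above 2,500 cm-1 is the lower in the first reaction, by 4.7 kcal/mol. Of our pair, it is the reaction of ethanol that carries a hydrogen over from one carbon to another, and the zero-point step is the lower where a hydrogen is among the atoms whose bonds form or break, as in 67 of 100 pairs of this kind; here every pair of the kind is counted, whichever step leads, and only the two zero-point steps are compared. The modes above 2,500 cm-1 are the stretches of the bonds to hydrogen; in the first reaction the hydrogen whose bond breaks has no such stretch at the saddle point, and that stretch's zero-point energy comes off the barrier; of the 4.7 kcal/mol that the modes above 2,500 cm-1 put between the two zero-point steps, all other modes together take back 3.0 kcal/mol.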